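`COC(=O)[C:4](C(C)=O)=[N+:1]=[N-:5].FC(F)(F)[C:2]#[CH:8]`

The diazo carbon C4 bears a methyl ester and an acetyl group and carries no hydrogen. It is bonded to N1, the inner nitrogen of the diazo group, which is drawn with a formal positive charge, and N5, the terminal nitrogen, is drawn with a formal negative charge. The other partner is a terminal alkyne: C2 bears the trifluoromethyl group and C8 bears the one alkyne hydrogen. The reaction as drawn is `COC(=O)[C:4](C(C)=O)=[N+:1]=[N-:5].FC(F)(F)[C:2]#[CH:8]>>COC(=O)[C@@:4]1(C(C)=O)[N:1]=[N:5][CH:8]=[C:2]1C(F)(F)F`.

Reading across the arrow, the chain of C4, N1 and N5 meets the pair C2 and C8 at its two ends. C4-C2 is a new bond between the carbon with the two carbonyl groups and the carbon with the trifluoromethyl group. N5-C8 is a new bond between the terminal nitrogen and the carbon with the hydrogen. The product is therefore a cycloadduct with a five-membered ring of three carbons and two nitrogens. Every atom of both reactants reappears in it, and both nitrogens stay in the ring.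

In the product, C4 is a ring carbon with four single bonds: to the ester carbon, the acetyl carbon, N1 and C2. These four neighbours differ, so C4 is a stereocentre, and one configuration is drawn. C2-C8 is a triple bond in the alkyne and a double bond in the ring, with the trifluoromethyl group on C2 and the hydrogen on C8. N1-N5 is drawn as a double bond on both sides of the arrow, and the formal charges of the diazo group are gone from the product. How high is the barrier to this ring?

No structure was relaxed in a solvent: each number there rests on single points at the gas-phase geometries and is set against the gas phase; energies are electronic, at B3LYP-D3(BJ)/def2-SVP, the barrier counted from the complex of the two partners; 0.5 kcal/mol or less counts as about the same. For the closing of this ring the calculation finds a barrier of 23.6 kcal/mol in the gas phase. The conductor-like model leaves the barrier unchanged to the tenth of a kcal/mol in acetonitrile and raises it by 0.1 kcal/mol in toluene: both count as about the same as in the gas phase. SMD lowers the barrier by 0.6 kcal/mol in acetonitrile and lowers it by 0.3 kcal/mol in toluene: the second counts as about the same as in the gas phase. For acetonitrile SMD leaves the barrier 0.6 kcal/mol below the conductor-like model's, the larger of the two gaps between the models. Charges are IAO charges. The labelled atoms are the diazo carbon C4, the diazo nitrogens N1 and N5, and the alkyne carbons C2 and C8; at them C4-C2 and N5-C8 form, and C2-C8 goes from a triple bond to a double bond. Signs aside, the labelled atoms bear 0.17 e less charge at the transition state than at the reactant end of the path. Of every 100 steps computed alike whose labelled atoms bear over 0.10 e less charge, signs aside, at the transition state, acetonitrile in the conductor-like model lowers the barrier in 31, leaves it about the same in 36 and raises it in 33: this step is one of the 36 with about the same barrier; in SMD acetonitrile lowers this step's barrier.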